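The 4-acetylphenyl member: `[CH2:4]=[N+:9]=[N-:5].CC(=O)c1ccc([C:7]#[CH:3])cc1>>CC(=O)c1ccc([C:7]2=[CH:3][CH2:4][N:9]=[N:5]2)cc1`

The pentafluorophenyl member: `[CH2:4]=[N+:9]=[N-:5].Fc1c(F)c(F)c([C:7]#[CH:3])c(F)c1F>>Fc1c(F)c(F)c([C:7]2=[CH:3][CH2:4][N:9]=[N:5]2)c(F)c1F`

The two reactions drawn here belong to one class: read from left to right, each is a 1,3-dipolar cycloaddition of a diazo compound to an alkyne.

Both reactions use diazomethane, and in both it meets a terminal alkyne that carries a benzene ring. In diazomethane the methylene carbon C4 is double-bonded to the central nitrogen N9, which has the formal plus charge, and N9 is double-bonded to the end nitrogen N5, which has the formal minus charge. In the alkyne, C3 is the terminal carbon with its one hydrogen, and C7 is the inner carbon, triple-bonded to C3.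

Two new bonds form in the same step: C4-C3 and N5-C7. No atom leaves either molecule. C4-N9 drops to a single bond, and C3-C7 drops to a double bond.

The one group that differs sits directly on C7, an atom that gains a bond. In the 4-acetylphenyl member, C7 carries a benzene ring with an acetyl group at the ring position opposite the point of attachment. In the pentafluorophenyl member, C7 carries a benzene ring with a fluorine on each of the five remaining ring carbons.

Each product is a five-membered ring made of C7, C3, C4, N9 and N5. The ring has a double bond between C3 and C7 and another between N9 and N5, and C4 is a ring methylene. The aromatic group remains on C7, next to N5.

No lower barrier is named where the two lie within 1.0 kcal/mol; both members' barriers are counted from the separated molecules; each structure is the one optimised in the gas phase, and the solvent model is laid on it by a single point; all barriers here are electronic energies from one level, B3LYP-D3(BJ)/def2-SVP.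

In the gas phase the calculation gives 11.5 kcal/mol for the 4-acetylphenyl member and 10.2 kcal/mol for the pentafluorophenyl member: the pentafluorophenyl member has the lower one, by 1.3 kcal/mol.

In a conductor-like polarizable continuum model of toluene one finds a barrier of 11.4 kcal/mol for the 4-acetylphenyl member and of 10.4 kcal/mol for the pentafluorophenyl member, a gap of 1.0 kcal/mol: too close to call.

The barriers move by -0.1 kcal/mol for the 4-acetylphenyl member and by +0.2 kcal/mol for the pentafluorophenyl member between the gas phase and the conductor-like model of toluene; taken as the pentafluorophenyl member's barrier less the 4-acetylphenyl member's, the gap is -1.3 kcal/mol in the gas phase and -1.0 kcal/mol in the conductor-like model of toluene, a move of 0.3 kcal/mol.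

Taking the counted pairs of the class together, 326 pairs of 312 reactions, the median size of a barrier's move is 0.9 kcal/mol, that of a gap's move 0.3 kcal/mol; 0.7 kcal/mol or less holds for eight of ten gaps; counted over the 225 pairs whose gap is called in the gas phase: the same order in the conductor-like model of toluene in 211, the other order in none, too close to call in 14; the count holds this pair too.

If a further pair of this class is in question, the estimate of the gap in the conductor-like model of toluene is the gap in the gas phase, to within 0.7 kcal/mol in eight cases of ten; a barrier by itself moves by 0.9 kcal/mol in the median, at least twice as far as a gap (0.3 kcal/mol); these numbers are on the change of medium alone, not on how true the continuum model is.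

The gap of this pair moves by 0.3 kcal/mol, which lies within the 0.7 kcal/mol of eight in ten; the pentafluorophenyl member has the lower barrier in the gas phase; in the conductor-like model of toluene the two are too close to call.

How often such an estimate holds was counted on some computed cases of the class; for further cases it may hold less often.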